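`O=c1o[cH:7][cH:4][cH:1][c:2]1Cl.C[C:9]#[C:6]Br`

The bonds to make on this board are C2-C9 and C7-C6, and they belong to this drawing: `O=c1o[cH:7][cH:4][cH:1][c:2]1Cl.C[C:9]#[C:6]Br>>C[C:9]1=[C:6](Br)[C@H:7]2OC(=O)[C@:2]1(Cl)[CH:1]=[CH:4]2`. Those two form, and as drawn no bond breaks. Among the bonds that stay, C1-C4 rises to a double bond, C2-C1 drops to a single bond, C4-C7 drops to a single bond, and C9-C6 drops to a double bond.

Let us read the two molecules slowly. The ring of `O=c1o[cH:7][cH:4][cH:1][c:2]1Cl` has six members: the ring oxygen, the carbonyl carbon, and the four carbons C2, C1, C4 and C7. C2 carries the chlorine and sits next to the carbonyl carbon, while C7 sits next to the ring oxygen. In `C[C:9]#[C:6]Br`, C9 carries the methyl group and C6 carries the bromine. Nothing leaves. In the product, three bridges of two atoms each join C2 and C7: C9 with C6, C1 with C4, and the carbonyl carbon with the ring oxygen.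

As drawn, from left to right, this step is a Diels-Alder reaction of a 2-pyrone with an alkyne.

That leaves us with some open questions. How high is the saddle point between these two ends? Is that height one number, or does it change with the method we use for the energy? Does it move once a solvent is put around the molecules? And where does the step end up?

We need to agree on how we count, so let us fix that now: barriers are counted from the separated molecules; unless something else is named they are given in electronic energy, in the gas phase, at ωB97M-V/def2-TZVP//B3LYP-D3(BJ)/def2-SVP. On that footing, the calculation assigns the step a 21.7 kcal/mol barrier in electronic energy above the separated molecules at ωB97M-V/def2-TZVP//B3LYP-D3(BJ)/def2-SVP in the gas phase.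

Now we keep the same geometries and swap only the method for the energy. With the saddle point and the minima on both sides kept as optimised at B3LYP-D3(BJ)/def2-SVP, the barrier in electronic energy above the separated molecules in the gas phase comes to 16.2 kcal/mol at B3LYP-D3(BJ)/def2-SVP, 22.6 kcal/mol at M06-2X/def2-TZVP, 24.8 kcal/mol at ωB97X-D/def2-TZVP and 21.7 kcal/mol at ωB97M-V/def2-TZVP.

How far does the number move when we leave the level that produced the geometries? In electronic energy in the gas phase, the change from B3LYP-D3(BJ)/def2-SVP to M06-2X/def2-TZVP//B3LYP-D3(BJ)/def2-SVP raises the barrier, counted from the separated molecules, by 6.4 kcal/mol. We put the same question once more, with another functional on the board. In electronic energy in the gas phase, the change from B3LYP-D3(BJ)/def2-SVP to ωB97X-D/def2-TZVP//B3LYP-D3(BJ)/def2-SVP raises the barrier, counted from the separated molecules, by 8.6 kcal/mol.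

What happens to the number once a continuum surrounds the molecules? Going from the gas phase to a conductor-like polarizable continuum model of acetonitrile at B3LYP-D3(BJ)/def2-SVP, in electronic energy, raises the barrier, counted from the separated molecules, by 1.6 kcal/mol. A different model of the same solvent comes next: going from the gas phase to the SMD (solvation model based on density) continuum model of acetonitrile at B3LYP-D3(BJ)/def2-SVP, in electronic energy, raises the barrier, counted from the separated molecules, by 1.2 kcal/mol. Now we write up the other solvent, one model at a time. Going from the gas phase to a conductor-like polarizable continuum model of toluene at B3LYP-D3(BJ)/def2-SVP, in electronic energy, moves the barrier, counted from the separated molecules, by 0.8 kcal/mol, which counts as about the same. The second model stands beside it: going from the gas phase to the SMD (solvation model based on density) continuum model of toluene at B3LYP-D3(BJ)/def2-SVP, in electronic energy, moves the barrier, counted from the separated molecules, by 0.8 kcal/mol, which counts as about the same.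

That leaves the far end of the path. The step has a reaction energy in electronic energy between the minima at the two ends of the path at B3LYP-D3(BJ)/def2-SVP in the gas phase that comes to -31.9 kcal/mol. The path shows a reaction energy in electronic energy between the minima at the two ends of the path at ωB97M-V/def2-TZVP//B3LYP-D3(BJ)/def2-SVP in the gas phase that comes to -37.2 kcal/mol.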